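Here is the reaction as we draw it: `FC(F)(F)O[c:7]1[c:13]([O:6][CH2:8][CH:11]=[CH2:10])[cH:9][cH:3][cH:2][cH:4]1>>FC(F)(F)O[C@@:7]1([CH2:10][CH:11]=[CH2:8])[C:13](=[O:6])[CH:9]=[CH:3][CH:2]=[CH:4]1`.

On the left we have an allyl aryl ether whose ring carries a trifluoromethoxy group on the carbon beside the ether carbon; on the right, a cyclohexadienone with allyl and trifluoromethoxy on one saturated ring carbon. C7-C10 forms and O6-C8 breaks. Which has come furthest at the transition state: the bond between the ether oxygen and the allyl methylene carbon, or the new bond between the terminal alkene carbon and the ring carbon bearing the trifluoromethoxy group?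

In the order reactant end of the path, transition state, product end, the bonds that change have these Wiberg orders (IAO basis, at B3LYP-D3(BJ)/def2-SVP): C7-C10 0.00, 0.36, 0.93; O6-C8 0.92, 0.25, 0.00; C13-O6 1.03, 1.49, 1.82; C8-C11 1.02, 1.54, 1.96; C7-C13 1.33, 1.12, 0.91; C11-C10 1.97, 1.40, 1.03; C4-C7 1.41, 1.24, 1.01; C13-C9 1.38, 1.18, 1.07; C9-C3 1.44, 1.60, 1.75; C3-C2 1.43, 1.27, 1.13; C2-C4 1.43, 1.58, 1.81.

O6-C8 joins the ether oxygen to the allyl methylene group, and C7-C10 joins the ring carbon under the trifluoromethoxy group to the far end of the allyl chain; of the bonds that form or break, O6-C8, which breaks, has come furthest at the transition state, 73% of its change in bond order, and C7-C10, which forms, least, 39%. Over the bonds that form or break (C7-C10 and O6-C8), and not over those that only change their order, the synchronicity at the transition state comes to 0.70; at 1 all of them would have gone through the same share of their change in bond order.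

The IAO charges on the labelled atoms, at B3LYP-D3(BJ)/def2-SVP, in e, again at the reactant end of the path, the transition state and the product end: C7 0.15, 0.15, 0.17; C13 0.19, 0.26, 0.34; O6 -0.36, -0.44, -0.38; C8 -0.04, -0.15, -0.28; C11 -0.14, -0.15, -0.12; C10 -0.28, -0.20, -0.23; C9 -0.17, -0.19, -0.19; C3 -0.13, -0.13, -0.10; C2 -0.14, -0.15, -0.15; C4 -0.15, -0.15, -0.13.

C8 is the methylene carbon bonded to the ether oxygen O6 on the left of our drawing, and on the right it is the terminal alkene carbon of the allyl group. In the calculation, the largest shift toward negative charge among the labelled atoms on the way to the transition state is C8's: 0.11 e. About half of the shift in charge on the labelled atoms is done by the transition state. Reactant end of the path, transition state, product end: in that order, the sum of the Wiberg orders of the changing bonds that end at one atom: C8 (O6-C8 and C8-C11): 1.94, 1.79, 1.96, the transition state's the lowest of the three.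

For this chair transition state, with the allyl chain spanning O6 and C7, the calculation gives a barrier of 40.6 kcal/mol in electronic energy above the reactant at its lowest located minimum at ωB97M-V/def2-TZVP//B3LYP-D3(BJ)/def2-SVP in the gas phase.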